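Which bonds have to be made and broken in `[CH:7]#[N+:6][CH2-:9].Fc1cc(F)cc([C:8]#[N:2])c1>>Fc1cc(F)cc([C:8]2=[N:2][CH2:9][N:6]=[CH:7]2)c1`, between which labelled atoms, and what stands on each side of the step?

As drawn, from left to right, this step is a 1,3-dipolar cycloaddition of a nitrile ylide to a cyano group.

Two bonds form, C7-C8 and C9-N2, and no pair of atoms bonded on the left side is parted on the right. What is gone is multiple bonding: C8-N2, a triple bond in the cyano group, is a double bond in the product, and the triple bond between C7 and N6 of the ylide is a double bond there too.

The left side holds two molecules. The nitrile ylide `[CH:7]#[N+:6][CH2-:9]` is a chain of three heavy atoms, C7, N6 and C9, with a formal positive charge on N6 and a formal negative charge on C9. The second molecule, `[N:2]#[C:8]c1cc(F)cc(F)c1`, is a benzene ring that bears the cyano group, made up of C8 and N2, and two fluorines, each meta to that group.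

The right side holds one molecule, `Fc1cc(F)cc([C:8]2=[N:2][CH2:9][N:6]=[CH:7]2)c1`, which carries no formal charge. Its new ring has five atoms, three carbons and two nitrogens, and the two new bonds close it. At the reacting atoms, C7 carries one hydrogen, C9 carries two, C8 carries the benzene ring, and N2 carries nothing further.

A single level serves throughout, B3LYP-D3(BJ)/def2-SVP in the gas phase, for geometries and harmonic frequencies too; the class is one in which two molecules become one; a reaction energy here is the product side's energy less the reactant side's, taken between the separate, relaxed molecules of the two sides; 298.15 K, every species an ideal gas at 1 atm.

This step's reaction energy is -63.9 kcal/mol in electronic energy and -45.8 kcal/mol in free energy: a correction of +18.1 kcal/mol.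

The entropy term alone comes to +13.8 kcal/mol: the product is one molecule where two moved and turned freely, and that motion is now vibration; the remaining +4.3 kcal/mol of the correction comes from zero-point energy and thermal enthalpy.

Class aside, over 22,021 computed steps in which two molecules become one, none larger than 28 non-hydrogen atoms, the corrections have their median at +18.1 kcal/mol; +16.1 kcal/mol to +19.7 kcal/mol holds four in five; a step of an unknown class can go by this: add 18.1 kcal/mol to its electronic reaction energy, give or take 2.0 kcal/mol. The margin is too narrow for some kinds of joining, though, whose correction is only about 15 kcal/mol.

Counting this class alone, 39 steps give a median correction of +18.8 kcal/mol, four in five between +18.3 kcal/mol and +19.8 kcal/mol; this step's own correction lies under that range.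

On a further step of the class the estimate of the reaction energy in free energy is its electronic reaction energy plus 18.8 kcal/mol, give or take 1.0 kcal/mol, as far as that range reaches from the median; neither margin says how accurate a reaction energy is at this level: each measures the spread of the correction.

For this step the coarser estimate, -45.8 kcal/mol, meets the computed value to the tenth.

The class's rule yields -63.9 kcal/mol plus 18.8 kcal/mol, that is -45.1 kcal/mol, and leaves 0.7 kcal/mol to the computed -45.8 kcal/mol: inside the class's margin of 1.0 kcal/mol; on this step the rule by the count of molecules is the closer of the two; a step beyond the end of the class's range that lies nearer the median can still lie inside the class's margin, which is that range's longer side.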